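Two bonds have to be made or broken in `Clc1ccc(/[N:5]=[CH:8]/[C:3]2=[C:9]([CH3:4])CCC2)cc1>>Clc1ccc([NH:5]/[CH:8]=[C:3]2/CCC[C:9]2=[CH2:4])cc1`. H4-N5 forms. H4-C4 breaks. As drawn, from left to right, this step is a [1,5] sigmatropic shift of hydrogen from a methyl group, cis to the imine carbon and facing the lone pair of nitrogen, to the nitrogen of a 1-azadiene, giving a dienamine.

The drawing shows what else must change along the chain of atoms C4, C9, C3, C8 and N5. C4-C9 rises to a double bond, and C3-C8 rises to a double bond. C9-C3 drops to a single bond, and C8-N5 drops to a single bond. The five-membered carbocycle persists from one side of the equation to the other, and the chlorophenyl group stays on N5. The product is the dienamine `C=C1CCC/C1=C/Nc1ccc(Cl)cc1`, in which the N-H bond carries the hydrogen that left the methyl group.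

The structures settle which atoms change partners, and they leave three matters open. How high is the saddle point that joins these two species? From which point is that height counted? What does each level of theory give when the geometries stay the same?

A barrier needs a stated convention. Unless something else is named, an energy here is an electronic energy at ωB97M-V/def2-TZVP on geometries from B3LYP-D3(BJ)/def2-SVP in the gas phase and a barrier is counted from the reactant at its lowest located minimum. On this convention the calculation assigns the step a 33.5 kcal/mol barrier above the reactant at its lowest located minimum, in electronic energy at ωB97M-V/def2-TZVP//B3LYP-D3(BJ)/def2-SVP in the gas phase.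

The second question concerns the zero of the count. The minimum at the reactant end of the path is a starting point of its own. From this point the same saddle point stands at a 30.7 kcal/mol barrier above the minimum at the reactant end of the path, in electronic energy at ωB97M-V/def2-TZVP//B3LYP-D3(BJ)/def2-SVP in the gas phase. The two numbers describe one saddle point and differ in their zero.

The third question concerns the level of theory. Keeping the structures of the saddle point and of the minima on both sides as B3LYP-D3(BJ)/def2-SVP gave them, the barrier in electronic energy above the reactant at its lowest located minimum in the gas phase is 29.1 kcal/mol at B3LYP-D3(BJ)/def2-SVP, 32.8 kcal/mol at M06-2X/6-311+G(d,p), 27.3 kcal/mol at PBE0-D3(BJ)/def2-SVP, 30.3 kcal/mol at ωB97X-D/def2-SVP and 33.5 kcal/mol at ωB97M-V/def2-TZVP.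

Each of these values can also be read as a shift against the level that supplied the geometries. With B3LYP-D3(BJ)/def2-SVP as the reference, M06-2X/6-311+G(d,p)//B3LYP-D3(BJ)/def2-SVP gives a barrier, counted from the reactant at its lowest located minimum, that is 3.7 kcal/mol higher, in electronic energy in the gas phase. With B3LYP-D3(BJ)/def2-SVP as the reference, PBE0-D3(BJ)/def2-SVP//B3LYP-D3(BJ)/def2-SVP gives a barrier, counted from the reactant at its lowest located minimum, that is 1.8 kcal/mol lower, in electronic energy in the gas phase. With B3LYP-D3(BJ)/def2-SVP as the reference, ωB97X-D/def2-SVP//B3LYP-D3(BJ)/def2-SVP gives a barrier, counted from the reactant at its lowest located minimum, that is 1.2 kcal/mol higher, in electronic energy in the gas phase.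

What remains is where the step leads, from the azadiene to the dienamine. The step has a reaction energy that comes to 4.3 kcal/mol between the minima at the two ends of the path, in electronic energy at ωB97M-V/def2-TZVP//B3LYP-D3(BJ)/def2-SVP in the gas phase. The path shows a reaction energy that comes to 3.0 kcal/mol between the minima at the two ends of the path, in electronic energy at B3LYP-D3(BJ)/def2-SVP in the gas phase.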